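Groups at the reacting atoms, read off `C[Si](C)(C)CC[CH2:5][C:4](=O)[CH:8]=[N+:3]=[N-:7]`: C4 is a ketone carbon with its oxygen double-bonded, and it carries C5 on one side and C8 on the other. C5 is a methylene carbon, the end of a chain of three methylenes that runs to a trimethylsilyl group. C8 holds one hydrogen and is the diazo carbon, double-bonded to N3, which bears the formal plus charge and is double-bonded in turn to N7, with the formal minus charge. The whole step as drawn: `C[Si](C)(C)CC[CH2:5][C:4](=O)[CH:8]=[N+:3]=[N-:7]>>C[Si](C)(C)CC[CH2:5][CH:8]=[C:4]=O.[N:3]#[N:7]`. The step drawn here, read from left to right, is a Wolff rearrangement. On the left stands one molecule, a diazo ketone. On the right stand two: the ketene `C[Si](C)(C)CC[CH2:5][CH:8]=[C:4]=O` and dinitrogen `[N:3]#[N:7]`. New on the product side is C5-C8, which puts C5 on the former diazo carbon. Gone are C5-C4 and C8-N3. C4-C8 rises to a double bond, and C4 ends up with two neighbours, C8 and the oxygen. N3-N7 is drawn double on the left and triple on the right, and the formal charges on N3 and N7 are absent from the neutral dinitrogen. Only the level of the energy changes: the geometries are those of B3LYP-D3(BJ)/def2-SVP; electronic energies in the gas phase are used throughout; a reaction energy is the difference between the separate, relaxed molecules of the two sides. At M06-2X/def2-TZVP this step's reaction energy is -31.1 kcal/mol; at ωB97M-V/def2-TZVP it is -32.3 kcal/mol; that is a shift of -1.2 kcal/mol. In this class, with 110 steps counted, shifts run from -1.6 kcal/mol to -1.2 kcal/mol in eight cases of ten, with a median of -1.4 kcal/mol; this step is among those counted and lies at the upper end of that span. As to a further step of the class, its reaction energy at M06-2X/def2-TZVP less 1.4 kcal/mol stands for the one at ωB97M-V/def2-TZVP, allowing 0.2 kcal/mol (how far the span above reaches from its median); what the margin covers is the shift's spread among the counted steps, not the error of either level. This step by the rule: -31.1 kcal/mol less 1.4 kcal/mol comes to -32.5 kcal/mol; the value computed at ωB97M-V/def2-TZVP is -32.3 kcal/mol, 0.2 kcal/mol away, inside the margin.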